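What does this molecule do when it comes apart, how high is the climb, and what does the top of that climb look like: `C[C:3]1=[C:11](C=O)[C@@:6]2(Cl)[C:7](=O)[O:4][C@@H:10]1[CH:2]=[CH:1]2>>O=[C:7]=[O:4].C[c:3]1[cH:10][cH:2][cH:1][c:6](Cl)[c:11]1C=O`?

Let us begin where somebody holding only the drawing would begin. The forecaster thought that the bridge would leave as carbon dioxide while the carbons left behind became a benzene ring. As drawn, from left to right, this step is a retro-Diels-Alder loss of carbon dioxide from the bicyclic adduct of a 2-pyrone and an alkyne.

Read the drawing with me before anything else. The adduct holds a ring of six carbons. That ring runs through C6, C1, C2, C10, C3 and C11, with double bonds drawn at C1-C2 and C11-C3. C6 bears the chlorine, C11 the aldehyde group and C3 the methyl group. A bridge links C6 to C10 through C7, the carbonyl carbon, and O4. Two bonds break as drawn, C6-C7 and C10-O4. C7 and O4 leave with the carbonyl oxygen as carbon dioxide, and the carbon ring stays behind as the benzene ring of the aldehyde product.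

How high should the climb be? The forecaster reasoned that the benzene ring and the release of a small, stable gas would drive the step hard, and that the barrier should therefore stay below that of a comparable step with no such gain. The forecaster judged that the chlorine on C6, the aldehyde group on C11 and the methyl group on C3 would do little to move the barrier.

What of the two breaking bonds at the top? The forecaster pictured C10-O4 as a polar bond whose oxygen would leave readily. It reasoned that C6-C7 would be stiffer but helped by the carbonyl group turning into carbon dioxide. It expected C6-C7 to be stretched somewhat more than C10-O4 at the transition state, with neither yet broken. The forecaster concluded that a step with such a driving force should have a central transition state.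

Now for what the calculation has to say. Unless something else is named, an energy here is a free energy (low modes after Grimme, 1 M) at ωB97M-V/def2-TZVP on geometries from B3LYP-D3(BJ)/def2-SVP in the gas phase, and a barrier is counted from the reactant at its lowest located minimum. Between the two ends of the step lies a reaction energy of -57.0 kcal/mol in free energy (low modes after Grimme, 1 M) between the separate, relaxed molecules of the two sides at ωB97M-V/def2-TZVP//B3LYP-D3(BJ)/def2-SVP in the gas phase. The climb on the way there comes to an 18.8 kcal/mol barrier in free energy (low modes after Grimme, 1 M) above the reactant at its lowest located minimum at ωB97M-V/def2-TZVP//B3LYP-D3(BJ)/def2-SVP in the gas phase. The blind forecast of 26.0 kcal/mol for the barrier in free energy (low modes after Grimme, 1 M) above the reactant at its lowest located minimum at ωB97M-V/def2-TZVP//B3LYP-D3(BJ)/def2-SVP in the gas phase lies 7.2 kcal/mol over the calculated value.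

Next, the top of the climb itself. The calculation locates a saddle point with a single imaginary frequency of 646i cm-1, and the path runs in one stage.

Now follow each breaking bond along the path. For the carbon-carbon bond, the optimised structures have C6-C7 measuring 1.57 Å at the reactant end of the path and C6-C7 measuring 1.82 Å at the transition state. The forecast of 2.20 Å for C6-C7 is 0.38 Å longer than the calculated value. The carbon-oxygen bond comes next, with C10-O4 measuring 1.46 Å at the reactant end of the path and C10-O4 measuring 1.88 Å at the transition state. The forecast of 2.05 Å for C10-O4 is 0.17 Å longer than the calculated value. The guess that C6-C7 would be stretched more than C10-O4 does not hold: C10-O4 is the more stretched bond.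

Now the look of the saddle point as a whole. The bond orders are of Wiberg's kind, in the IAO basis and the charges are IAO charges, at B3LYP-D3(BJ)/def2-SVP. The two breaking bonds stand at a bond order of 0.57 for C6-C7 at the transition state and a bond order of 0.47 for C10-O4. Within the departing fragment the calculation has a bond order of 1.41 for O4-C7. The two ring bonds drawn double carry a bond order of 1.69 for C1-C2 and a bond order of 1.58 for C11-C3. The ring bonds reaching C10 show a bond order of 1.18 for C2-C10 and a bond order of 1.13 for C10-C3, and those at C6 show a bond order of 1.12 for C6-C1 and a bond order of 1.07 for C6-C11. C6-C7 has made 34% of its change in bond order, and C10-O4 has made 48% of its change in bond order. On average the two breaking bonds stand at 41% of their change in bond order, with a synchronicity of 0.83 at the transition state. The blind forecast that the transition state would be central holds: the saddle point is central.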